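Start with the drawn reaction: `c1ccc([N-:3][N+:2]#[CH:9])cc1.C[C:4]#[C:6]C(F)F>>C[c:4]1[n:3](-c2ccccc2)[n:2][cH:9][c:6]1C(F)F`. The dipole `[CH:9]#[N+:2][N-:3]c1ccccc1` has a phenyl group on N3, and C9 at its other end carries one hydrogen. The alkyne `C[C:4]#[C:6]C(F)F` has a methyl group on C4 and the difluoromethyl group on C6. Its counterpart `C[C:4]#[C:6]c1ccoc1` keeps the methyl group on C4 and has the 3-furyl group on C6. That is the one change. Two bonds form, C9-C6 and N3-C4, and the product `C[c:4]1[c:6](C(F)F)[cH:9][n:2][n:3]1-c1ccccc1` has a five-membered ring. Note for later: the varied group sits directly on C6, an atom that gains a bond, and nothing else differs between the two reactions.

The forecaster pictured the dipole as electron-rich. It reasoned that the barrier should drop as the alkyne gets more electrophilic at the carbon that C9 attacks. The forecaster expected the difluoromethyl group to pull electron density inductively from the triple bond and, probably mistakenly, to leave C6 the electron-poor end, which in such an alkyne is usually the far carbon, C4. The 3-furyl ring was thought to donate mildly, and it would lose part of its conjugation with the triple bond as C6 bends. The forecaster thought the ring could partly compensate by delocalizing the charge developing at C6. The forecaster expected the inductive effect to outweigh that delocalization and give the difluoromethyl alkyne the lower barrier, and it guessed how wide the gap would be.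

Here the level is ωB97M-V/def2-TZVP//B3LYP-D3(BJ)/def2-SVP in the gas phase, energies are told in electronic energy and a barrier is measured from the complex of the two partners, save where something else is named. On the ordering of the two members, the blind forecast that the difluoromethyl member would have the lower barrier holds: the barrier in electronic energy above the complex of the two partners at ωB97M-V/def2-TZVP//B3LYP-D3(BJ)/def2-SVP in the gas phase for the difluoromethyl member, 10.5 kcal/mol, is lower than that for the 3-furyl member, 16.0 kcal/mol. The blind forecast of 1.5 kcal/mol for the gap by which the difluoromethyl member would lie below the other, both barriers taken in electronic energy above the complex of the two partners at ωB97M-V/def2-TZVP//B3LYP-D3(BJ)/def2-SVP in the gas phase, came out 4.0 kcal/mol too small. With the 3-furyl group on C6 in place of difluoromethyl, the barrier in electronic energy above the complex of the two partners at ωB97M-V/def2-TZVP//B3LYP-D3(BJ)/def2-SVP in the gas phase of the 3-furyl member lies 5.5 kcal/mol above that of the difluoromethyl member.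

Next, the transition states, bond by bond, starting at the atom that carries the group: C6 and its new partner C9, then N3 and C4 at the methyl end. In its optimised structure the difluoromethyl member has 2.29 Å for C9-C6 and 2.55 Å for N3-C4 at the transition state of the difluoromethyl member. The 3-furyl member, on the same two bonds, has 2.27 Å for C9-C6 and 2.52 Å for N3-C4 at the transition state of the 3-furyl member. The bond orders are of Wiberg's kind, in the IAO basis, at B3LYP-D3(BJ)/def2-SVP. Setting the two saddle points side by side, the two members are about the same in the C9-C6 distance, the mean share of their change in bond order that the two forming bonds have made and the synchronicity, all at the transition state. On position along the path, the transition state is early in both members.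

Then the end of the step, with the pyrazole ring closed: the reaction energy in electronic energy between the minima at the two ends of the path at ωB97M-V/def2-TZVP//B3LYP-D3(BJ)/def2-SVP in the gas phase for the difluoromethyl member, -106.5 kcal/mol, is lower than that for the 3-furyl member, -100.7 kcal/mol. The calculation also gives the difluoromethyl member an 8.4 kcal/mol barrier in electronic energy above the complex of the two partners at B3LYP-D3(BJ)/def2-SVP in the gas phase for the difluoromethyl member. For the other alkyne it comes to a 14.6 kcal/mol barrier in electronic energy above the complex of the two partners at B3LYP-D3(BJ)/def2-SVP in the gas phase for the 3-furyl member.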